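Look at the structures before you think about any energy, and take the trifluoromethyl case as drawn: `FC(F)(F)[C:5]([CH:9]=[C:7]=[O:8])=[O:6].C[CH:2]=[O:1]>>C[C@@H:2]1[O:6][C:5](C(F)(F)F)=[CH:9][C:7](=[O:8])[O:1]1`. What sits on the reacting atoms? C5 carries O6 as a carbonyl oxygen and also the trifluoromethyl group, C9 links C5 to the ketene carbon C7, and C7 holds O8. The partner is acetaldehyde, `C[CH:2]=[O:1]`, with a methyl group on C2 and O1 as its carbonyl oxygen. Two bonds form, O6-C2 and C7-O1. The drawn product `C[C@H:2]1[O:1][C:7](=[O:8])[CH:9]=[C:5](C(F)(F)F)[O:6]1` is a six-membered ring. Now make the one change: `[O:8]=[C:7]=[CH:9][C:5](=[O:6])Oc1ccccc1` has a phenoxy group on C5 in place of the trifluoromethyl group, and everything else stays as it was. The changed group stands on C5. C5 is bonded to O6, which takes up one new bond, and through C9 it reaches C7, which takes up the other.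

What would you predict from this alone? The forecaster reasoned that the barrier would depend mostly on how electrophilic the ketene was and on how well negative charge arriving on the chain from O6 to C7 was accommodated. It reasoned that the trifluoromethyl group on C5 would pull density out of the ketene and would stabilise that charge. The phenoxy group was expected to do the opposite by donating its oxygen lone pair into the carbonyl at C5. The forecaster expected the trifluoromethyl member to have the lower barrier, and it guessed a size for the gap.

What follows is electronic energy at ωB97M-V/def2-TZVP on geometries from B3LYP-D3(BJ)/def2-SVP in the gas phase wherever nothing else is named, with each barrier counted from the separated molecules. Concerning the direction, the blind forecast that the trifluoromethyl member would have the lower barrier holds: the barrier in electronic energy above the separated molecules at ωB97M-V/def2-TZVP//B3LYP-D3(BJ)/def2-SVP in the gas phase for the phenoxy member, 3.3 kcal/mol, is higher than that for the trifluoromethyl member, 0.8 kcal/mol. The blind forecast of 3.0 kcal/mol for the gap by which the trifluoromethyl member would lie below the other, both barriers taken in electronic energy above the separated molecules at ωB97M-V/def2-TZVP//B3LYP-D3(BJ)/def2-SVP in the gas phase, came out 0.5 kcal/mol too large, which counts as a hit. Read from one member to the other, the barrier in electronic energy above the separated molecules at ωB97M-V/def2-TZVP//B3LYP-D3(BJ)/def2-SVP in the gas phase of the trifluoromethyl member lies 2.5 kcal/mol below that of the phenoxy member.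

Now go to the transition states, each with its two new bonds. By bond order is meant the Wiberg bond order in the IAO basis, by charge the IAO charge, at B3LYP-D3(BJ)/def2-SVP. Which bond do you ask about first? Take the one at O6, the atom bonded to C5. O6-C2 at the transition state of the phenoxy member, 2.18 Å, is shorter than that bond at the transition state of the trifluoromethyl member, 2.37 Å. Then comes C7-O1, at the other end of the chain. C7-O1 at the transition state of the trifluoromethyl member, 2.05 Å, is longer than that bond at the transition state of the phenoxy member, 1.89 Å. Now hold each member's two bonds side by side. O6-C2 at the transition state of the phenoxy member, 2.18 Å, is longer than C7-O1, 1.89 Å, and at the transition state of the phenoxy member, C7-O1 is further along than O6-C2. C7-O1 at the transition state of the trifluoromethyl member, 2.05 Å, is shorter than O6-C2, 2.37 Å. How far along the path do these structures stand? The transition state is early in both members. And where does the step end? The reaction energy in electronic energy between the separate, relaxed molecules of the two sides at ωB97M-V/def2-TZVP//B3LYP-D3(BJ)/def2-SVP in the gas phase for the phenoxy member, -21.1 kcal/mol, is higher than that for the trifluoromethyl member, -32.3 kcal/mol.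

What about the charges? Start with the ketene carbon. The charge on C7 at the transition state of the trifluoromethyl member, 0.50 e, is more positive than that at the transition state of the phenoxy member, 0.47 e. On the acetaldehyde side, the two members are about the same in the charge on C2 and the charge on O1, all at the transition state. That leaves O6, next to the changed group. The charge on O6 at the transition state of the phenoxy member, -0.48 e, is more negative than that at the transition state of the trifluoromethyl member, -0.43 e. Does the charge on O6 go along with the barrier here?

In this pair the lower barrier in electronic energy above the separated molecules at ωB97M-V/def2-TZVP//B3LYP-D3(BJ)/def2-SVP in the gas phase goes with the less negative charge on O6 at the transition state.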